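Question: for the fragmentation `[H]/N=[C:9](\[O:7]N)[N:3](C)[CH3:5]>>C[N:3]=[C:9]=N.N[O:7][CH3:5]`, how high is the barrier at each level applied to the optimised structures, and by how much does each differ from the value at the level of the geometries?

Answer. Begin with the structure of the reactant, `[H]/N=[C:9](\[O:7]N)[N:3](C)[CH3:5]`. The central carbon C9 carries three groups: an imine nitrogen with its hydrogen, the oxygen O7, and the amine nitrogen N3. O7 in turn bears an amino group. N3 bears two methyl groups, and C5 is the carbon of one of them. The products are `C[N:3]=[C:9]=N` and `N[O:7][CH3:5]`. In the second product the methyl carbon C5 is attached to O7, so the methyl group has changed its partner. Reading the two sides against each other gives the list of changes. The bond C5-O7 forms. The bond C5-N3 breaks. The bond C9-O7 breaks. The bond N3-C9 rises to a double bond, which leaves C9 doubly bonded to both of its nitrogen neighbours in the first product. The four atoms C5, N3, C9 and O7 are linked in a chain in the reactant, and at the saddle point the reacting atoms form a ring of four atoms.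

The saddle point and the minima on both sides of it were optimised at B3LYP-D3(BJ)/def2-SVP in the gas phase; every other level is a single point on those structures. For the convention, unless something else is named, an energy here is an electronic energy at B3LYP-D3(BJ)/def2-SVP in the gas phase, and a barrier is counted from the minimum at the reactant end of the path.

How high is the barrier for moving a methyl group through this ring, and what does each of the other levels make of it? In answer, keeping the structures of the saddle point and of the minima on both sides as B3LYP-D3(BJ)/def2-SVP gave them, the barrier in electronic energy above the minimum at the reactant end of the path in the gas phase is 88.0 kcal/mol at B3LYP-D3(BJ)/def2-SVP, 88.2 kcal/mol at B3LYP/def2-SVP, 93.4 kcal/mol at M06-2X/def2-TZVP and 90.5 kcal/mol at ωB97M-V/def2-TZVP.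

What does the step cost or return between its two ends? At the level of the geometries the calculation finds a reaction energy in electronic energy between the minima at the two ends of the path at B3LYP-D3(BJ)/def2-SVP in the gas phase that comes to 18.7 kcal/mol. With the dispersion term left off, the result is a reaction energy in electronic energy between the minima at the two ends of the path at B3LYP/def2-SVP//B3LYP-D3(BJ)/def2-SVP in the gas phase that comes to 15.8 kcal/mol. Next comes a reaction energy in electronic energy between the minima at the two ends of the path at M06-2X/def2-TZVP//B3LYP-D3(BJ)/def2-SVP in the gas phase that comes to 19.6 kcal/mol. The fourth value is a reaction energy in electronic energy between the minima at the two ends of the path at ωB97M-V/def2-TZVP//B3LYP-D3(BJ)/def2-SVP in the gas phase that comes to 20.1 kcal/mol.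

Which way, and by how much, does each barrier stand from the value at the level of the geometries? Taking the levels in the same sequence, in electronic energy in the gas phase, the change from B3LYP-D3(BJ)/def2-SVP to B3LYP/def2-SVP//B3LYP-D3(BJ)/def2-SVP moves the barrier, counted from the minimum at the reactant end of the path, by 0.2 kcal/mol, which counts as about the same. For the next level, in electronic energy in the gas phase, the change from B3LYP-D3(BJ)/def2-SVP to M06-2X/def2-TZVP//B3LYP-D3(BJ)/def2-SVP raises the barrier, counted from the minimum at the reactant end of the path, by 5.4 kcal/mol. For the remaining one, in electronic energy in the gas phase, the change from B3LYP-D3(BJ)/def2-SVP to ωB97M-V/def2-TZVP//B3LYP-D3(BJ)/def2-SVP raises the barrier, counted from the minimum at the reactant end of the path, by 2.5 kcal/mol.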